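What can be read off the drawing before any energy is asked for? In `CNC(=O)/[CH:7]=[CH:9]/COC/[CH:2]=[CH:5]/[CH:6]=[CH2:1]` the atoms C1, C6, C5 and C2 make up a chain of two conjugated double bonds that ends in the methylene C1. C7 carries the carbonyl carbon of an N-methyl amide, and its partner in the double bond, C9, carries a methylene. That methylene, an ether oxygen and a further methylene on C2 tie the two reacting parts into one molecule. In the product `CNC(=O)[C@H:7]1[CH2:1][CH:6]=[CH:5][C@@H:2]2COC[C@@H:9]21` C1-C7 forms and C2-C9 forms. C6-C5 rises to a double bond, while C1-C6, C5-C2 and C7-C9 each drop to a single bond. The product as drawn has a six-membered carbon ring fused to a five-membered ring that holds the oxygen. The shape of the transition state is cis, with the four-carbon unit s-cis.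

How high should the climb be? The forecaster reasoned that the amide carbonyl would help the addition to an unactivated diene. It thought that the short tether would keep the approach from being as relaxed as between two separate molecules. The forecaster assumed an extended lowest form of the reactant, so that the barrier should include the cost of folding the chain and turning the diene. For the reaction energy, it reasoned that the trade of two pi bonds for two sigma bonds should release much energy, and that the bicyclic frame and the lost conjugation of the amide would take some of it back.

Which number is meant by the barrier has to be fixed before one is quoted: what follows is electronic energy at ωB97M-V/def2-TZVP on geometries from B3LYP-D3(BJ)/def2-SVP in the gas phase wherever nothing else is named, with each barrier counted from the reactant at its lowest located minimum. For this saddle point the calculation finds a barrier in electronic energy above the reactant at its lowest located minimum at ωB97M-V/def2-TZVP//B3LYP-D3(BJ)/def2-SVP in the gas phase that comes to 24.0 kcal/mol. On the height of the climb, the blind forecast of 23.0 kcal/mol for the barrier in electronic energy above the reactant at its lowest located minimum at ωB97M-V/def2-TZVP//B3LYP-D3(BJ)/def2-SVP in the gas phase lies 1.0 kcal/mol under the calculated value and counts as a hit. The blind forecast of -36.0 kcal/mol for the reaction energy in electronic energy between the separate, relaxed molecules of the two sides at ωB97M-V/def2-TZVP//B3LYP-D3(BJ)/def2-SVP in the gas phase lies 3.0 kcal/mol over the calculated value.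

From where else can one count? Starting from the other zero, the result is a barrier in electronic energy above the minimum at the reactant end of the path at ωB97M-V/def2-TZVP//B3LYP-D3(BJ)/def2-SVP in the gas phase that comes to 20.9 kcal/mol.

What do other levels make of the same geometries? Side by side, with the saddle point and the minima on both sides kept as optimised at B3LYP-D3(BJ)/def2-SVP, the barrier in electronic energy above the reactant at its lowest located minimum in the gas phase comes to 19.6 kcal/mol at B3LYP-D3(BJ)/def2-SVP, 23.8 kcal/mol at M06-2X/def2-TZVP, 24.5 kcal/mol at ωB97X-D/6-311+G(d,p), 23.0 kcal/mol at ωB97X-D/def2-SVP and 24.0 kcal/mol at ωB97M-V/def2-TZVP. Against the geometry's own level, in electronic energy in the gas phase, the change from B3LYP-D3(BJ)/def2-SVP to M06-2X/def2-TZVP//B3LYP-D3(BJ)/def2-SVP raises the barrier, counted from the reactant at its lowest located minimum, by 4.2 kcal/mol. Likewise, in electronic energy in the gas phase, the change from B3LYP-D3(BJ)/def2-SVP to ωB97X-D/6-311+G(d,p)//B3LYP-D3(BJ)/def2-SVP raises the barrier, counted from the reactant at its lowest located minimum, by 4.9 kcal/mol.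

And a surrounding medium? For the polar case, going from the gas phase to the SMD (solvation model based on density) continuum model of acetonitrile at B3LYP-D3(BJ)/def2-SVP, in electronic energy, moves the barrier, counted from the reactant at its lowest located minimum, by 0.7 kcal/mol, which counts as about the same. For the other solvent, going from the gas phase to the SMD (solvation model based on density) continuum model of toluene at B3LYP-D3(BJ)/def2-SVP, in electronic energy, moves the barrier, counted from the reactant at its lowest located minimum, by 0.7 kcal/mol, which counts as about the same.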